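`C[C:2](=[CH2:4])[CH:3]=[O:6].C1[CH:5]=[CH:9]1`

The ring to watch has six atoms, C4, C2, C3, O6, C9 and C5, and it comes out of this reaction: `C[C:2](=[CH2:4])[CH:3]=[O:6].C1[CH:5]=[CH:9]1>>C[C:2]1=[CH:3][O:6][C@H:9]2C[C@H:5]2[CH2:4]1`. As drawn, from left to right, this step is a hetero-Diels-Alder reaction of a heterodiene with an alkene.

On the left, `[CH2:4]=[C:2](C)[CH:3]=[O:6]` is methacrolein, an aldehyde with double bonds at C4-C2 and C3-O6 and a methyl group on C2. Beside it, `[CH:9]1=[CH:5]C1` is cyclopropene, with its double bond C5-C9 inside a three-membered ring; C5 and C9 each carry one hydrogen. On the right stands one molecule, `C[C:2]1=[CH:3][O:6][C@H:9]2C[C@H:5]2[CH2:4]1`: a six-membered ring holding one oxygen, fused to the three-membered ring at C5 and C9. Two bonds are new. C4-C5 forms between the methylene end of the aldehyde and one ring carbon of cyclopropene, and O6-C9 forms between the carbonyl oxygen and the other. C4-C2 drops to a single bond, as do C3-O6 and C5-C9. C2-C3 rises to a double bond.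

The level is B3LYP-D3(BJ)/def2-SVP in the gas phase, for geometries and harmonic frequencies too; throughout this class two molecules become one; a reaction energy here is the product side's energy less the reactant side's, taken between the separate, relaxed molecules of the two sides; 298.15 K, every species an ideal gas at 1 atm. In electronic energy the reaction energy is -54.9 kcal/mol, in free energy -35.8 kcal/mol: this step's correction comes to +19.1 kcal/mol. Two molecules end as one, so free motion has turned into vibration: the entropy term alone comes to +14.7 kcal/mol; beside the entropy term stands +4.4 kcal/mol of zero-point energy and thermal enthalpy. Over all 22,021 computed steps in which two molecules become one, whatever their class, none larger than 28 non-hydrogen atoms, the corrections centre on a median of +18.1 kcal/mol, with four in five between +16.1 kcal/mol and +19.7 kcal/mol; so a step of no known class is estimated by its electronic reaction energy plus 18.1 kcal/mol, with 2.0 kcal/mol as the margin. That margin comes from the classes counted, most of them cycloadditions, and does not hold for every class: many steps that join two molecules add only about 15 kcal/mol. Set apart as this class, 174 counted steps show a median correction of +19.1 kcal/mol, with +18.3 kcal/mol to +19.8 kcal/mol for four in five; this step's own correction lies inside that range. The finer rule puts the reaction energy in free energy of a further step of the class at its electronic reaction energy plus 19.1 kcal/mol, margin 0.8 kcal/mol (how far that range reaches from its median); what the margin covers is the correction's spread, not the error of a reaction energy. Worked on this step, the rule by the count of molecules gives -36.8 kcal/mol; computed: -35.8 kcal/mol; 1.0 kcal/mol apart, inside the count's margin of 2.0 kcal/mol. With the class's median, -54.9 kcal/mol plus 19.1 kcal/mol, the estimate for this step, -35.8 kcal/mol, meets the computed value to the tenth; here the class's rule comes nearer.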